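Start with the drawing. The ring in `Brc1nncnn1` has six atoms, four of them nitrogen, and its two carbons carry a bromine and a hydrogen. The alkyne `C#COC` carries a methoxy group at one end and a hydrogen at the other. As drawn for the bromo member, the reaction is `Br[c:5]1[n:9][n:10][cH:6][n:8][n:3]1.CO[C:4]#[CH:11]>>CO[C:4]1=[CH:11][C@@H:6]2[N:10]=[N:9][C@@:5]1(Br)[N:3]=[N:8]2`. Two bonds form, C5-C4 and C6-C11. The bromine sits on C5, an atom that takes on one of the new bonds, and the methoxy group sits on C4, the carbon that bonds to C5. In the other member, `c1ccc(-[c:5]2[n:9][n:10][cH:6][n:8][n:3]2)nc1`, a 2-pyridyl group stands on C5 in place of the bromine, and nothing else is changed.

From the structures one would expect the nitrogen ring to act as the electron-poor partner and the alkyne as the electron-rich one. The forecaster reasoned that the pyridyl ring would overlap with the ring pi system, pull its empty orbital down and spread the charge building up there. It reasoned that bromine would withdraw through the bonds, give some back through its lone pairs and offer no framework to take up charge. The forecaster concluded that the 2-pyridyl member would have the lower barrier. The forecaster reasoned that both groups would activate the ring and that C5 would be the less engaged end, and it guessed a gap between the barriers to match.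

Unless something else is named, an energy here is an electronic energy at ωB97M-V/def2-TZVP on geometries from B3LYP-D3(BJ)/def2-SVP in the gas phase and a barrier is counted from the separated molecules. Concerning the ordering of the two members, the blind forecast that the 2-pyridyl member would have the lower barrier holds: the barrier in electronic energy above the separated molecules at ωB97M-V/def2-TZVP//B3LYP-D3(BJ)/def2-SVP in the gas phase for the bromo member, 16.0 kcal/mol, is higher than that for the 2-pyridyl member, 14.5 kcal/mol. Read from one member to the other, the barrier in electronic energy above the separated molecules at ωB97M-V/def2-TZVP//B3LYP-D3(BJ)/def2-SVP in the gas phase of the 2-pyridyl member lies 1.5 kcal/mol below that of the bromo member. For the size of that gap, the blind forecast of 1.5 kcal/mol for the gap by which the 2-pyridyl member would lie below the other, both barriers taken in electronic energy above the separated molecules at ωB97M-V/def2-TZVP//B3LYP-D3(BJ)/def2-SVP in the gas phase, came out exactly right, which counts as a hit.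

Now to the two transition states themselves. The bond orders are of Wiberg's kind, in the IAO basis and the charges are IAO charges, at B3LYP-D3(BJ)/def2-SVP. The transition state is early in both members. Take the two new bonds in each member, beginning with C5-C4, the one on the changed carbon. At the transition state of the bromo member, C5-C4 is less advanced than C6-C11, and at the transition state of the 2-pyridyl member, C6-C11 is further along than C5-C4. Next, the two members side by side: the two members are about the same in the share of its change in bond order that C5-C4 has made, the share of its change in bond order that C6-C11 has made, the charge on C6, the charge on C4 and the charge on C11, all at the transition state. The atom left to look at is C5, where the group was swapped: the charge on C5 at the transition state of the bromo member, 0.06 e, is more negative than that at the transition state of the 2-pyridyl member, 0.13 e.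

As for where the step ends, the reaction energy in electronic energy between the separate, relaxed molecules of the two sides at ωB97M-V/def2-TZVP//B3LYP-D3(BJ)/def2-SVP in the gas phase for the bromo member, -48.1 kcal/mol, and that for the 2-pyridyl member, -48.2 kcal/mol, are about the same. Lastly, the barrier in electronic energy above the separated molecules at B3LYP-D3(BJ)/def2-SVP in the gas phase for the bromo member, 9.7 kcal/mol, is higher than that for the 2-pyridyl member, 7.6 kcal/mol.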